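The step to be read is `C[C:5]#[N+:8][N-:4]/[CH:7]=[N:9]/C(F)(F)F>>C[c:5]1[n:8][n:4][cH:7][n:9]1C(F)(F)F`. The step drawn here, read from left to right, is a ring closure of an N-imidoyl nitrile imine to a 4H-1,2,4-triazole. One bond has to be made, C5-N9, and the remaining changes in the drawing are changes of bond order. C5-N8 is drawn as a triple bond in the reactant and as a double bond in the product. C7-N9 drops to a single bond, and N4-C7 rises to a double bond. In the reactant, C5 is the carbon of the nitrile imine and carries a methyl group. Its triple-bond partner N8 bears the formal positive charge, and the neighbouring N4 bears the formal negative charge. N4 is attached to C7, a carbon with one hydrogen, and the imine nitrogen N9 carries the trifluoromethyl group. The product is drawn with no formal charges. Its five-membered ring consists of two carbons and three nitrogens, and the methyl-bearing carbon stands directly beside the trifluoromethyl-bearing nitrogen. A solvent model enters by single points alone, on the geometries optimised in the gas phase; the level is B3LYP-D3(BJ)/def2-SVP throughout, and the kind of energy is electronic; barriers are heights above the reactant at its lowest located minimum. From the gas phase to a conductor-like polarizable continuum model of toluene this step's barrier goes from 6.9 kcal/mol to 7.7 kcal/mol; the shift with the change of medium is +0.8 kcal/mol. With 44 steps of this class counted, eight of ten shifts lie from +0.2 kcal/mol to +0.8 kcal/mol, around a median of +0.5 kcal/mol; this step, itself counted, lies at the upper edge of that span. Where a further step of this class comes in, its barrier in the gas phase plus 0.5 kcal/mol stands for the one in the conductor-like model of toluene, the margin being 0.3 kcal/mol, the span's greatest distance from the median; such a margin leaves the continuum model's own error aside; at 0.3 kcal/mol the margin is over half of the median's 0.5 kcal/mol: the rule says which way the barrier shifts rather than how far. Taking this step as the case, 6.9 kcal/mol plus 0.5 kcal/mol is 7.4 kcal/mol, and the calculation in the conductor-like model of toluene has 7.7 kcal/mol, so that 0.3 kcal/mol lies between the two, inside the margin; without the 0.5 kcal/mol of the rule the gap is 0.8 kcal/mol.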